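`C=CC[N:1]=[N+:9]=[N-:6].C[C:3]#[C:2]c1ccco1`

What happens to the barrier of this azide and alkyne ring closure when I change the group on N1, and what else changes with it?

Let us start with that one position. The group on N1 is the only thing that varies, and four groups are tried there: allyl, vinyl, methyl and ethyl. The other partner stays put throughout: `C[C:3]#[C:2]c1ccco1`, an alkyne with a methyl group on C3 and a furan ring on C2.

Now draw one whole reaction, the allyl member, and read it slowly: `C=CC[N:1]=[N+:9]=[N-:6].C[C:3]#[C:2]c1ccco1>>C=CC[n:1]1[n:9][n:6][c:3](C)[c:2]1-c1ccco1`. The azide is a chain of three nitrogens, N1, N9 and N6. N1 bears the group, N9 bears the formal positive charge and N6 the formal negative charge. Two bonds form, N1-C2 and N6-C3. Each end of the nitrogen chain takes up one carbon of the alkyne. In the product as drawn, N1, N9, N6, C3 and C2 make up a ring of five atoms. The group stays on N1, the furan ring stays on C2, and the methyl group stays on C3. Every member makes these two bonds, and the labels mean the same atoms in each.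

Next, put the four azides side by side. The allyl member starts from `C=CC[N:1]=[N+:9]=[N-:6]`, the vinyl member from `C=C[N:1]=[N+:9]=[N-:6]`, the methyl member from `C[N:1]=[N+:9]=[N-:6]` and the ethyl member from `CC[N:1]=[N+:9]=[N-:6]`. In each one, find N1 first: it is the nitrogen bonded to a carbon of the group. The change therefore sits directly on an atom that takes up a new bond, while N6, at the other end of the chain, has the same neighbours in all four. The methyl group has one carbon, the ethyl and vinyl groups have two, and the allyl group has three.

As drawn, the groups can be sorted by their carbon-carbon double bonds. The methyl and ethyl groups have none. The vinyl group has one that starts at the carbon on N1. The allyl group has one too, with a single carbon between it and N1.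

That sorting leaves some open questions. How high is the barrier for each group? Do the members with a double bond differ from those without one? Which other quantity changes from member to member along with the barrier? And at the saddle point, how evenly do the two new bonds come along?

We need one convention before any energy: unless the sentence names something else, read every energy as electronic energy at ωB97M-V/def2-TZVP on geometries from B3LYP-D3(BJ)/def2-SVP in the gas phase and every barrier as measured from the separated molecules. Begin with the two members that carry a double bond. The barrier in electronic energy above the separated molecules at ωB97M-V/def2-TZVP//B3LYP-D3(BJ)/def2-SVP in the gas phase for the vinyl member, 21.1 kcal/mol, is higher than that for the allyl member, 19.6 kcal/mol. Then take the two groups that have single bonds alone. The barrier in electronic energy above the separated molecules at ωB97M-V/def2-TZVP//B3LYP-D3(BJ)/def2-SVP in the gas phase for the methyl member, 20.5 kcal/mol, and that for the ethyl member, 19.6 kcal/mol, are about the same. Across the whole series, the calculation gives a range of 1.5 kcal/mol between the lowest and the highest value of the barrier in electronic energy above the separated molecules at ωB97M-V/def2-TZVP//B3LYP-D3(BJ)/def2-SVP in the gas phase in the series.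

Now for the first companion quantity. How does the reaction energy compare across the four members? In rising order of the reaction energy in electronic energy between the separate, relaxed molecules of the two sides at ωB97M-V/def2-TZVP//B3LYP-D3(BJ)/def2-SVP in the gas phase: the ethyl member, -74.8 kcal/mol, and the methyl member, -74.8 kcal/mol, and the allyl member, -74.5 kcal/mol, about the same; the vinyl member, -70.0 kcal/mol.

Let us move from the ends of the path to the saddle point itself, where the two new bonds are on their way. Another convention comes in here: the bond orders are of Wiberg's kind, in the IAO basis and the charges are IAO charges, at B3LYP-D3(BJ)/def2-SVP. Where on the path does the saddle point lie? The transition state is early in all four members. To put a figure on that, on average the two forming bonds stand at 21% of their change in bond order at the transition state of the methyl member, and on average the two forming bonds stand at 21% of their change in bond order at the transition state of the ethyl member. For the two members with a double bond, on average the two forming bonds stand at 22% of their change in bond order at the transition state of the vinyl member, and on average the two forming bonds stand at 22% of their change in bond order at the transition state of the allyl member.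

Now look at the two new bonds one at a time. Which is the shorter at the saddle point, N1-C2 or N6-C3? Keep the vinyl and ethyl members together for a moment: N1-C2 at the transition state of the vinyl member, 2.27 Å, is longer than N6-C3, 2.11 Å, and N1-C2 at the transition state of the ethyl member, 2.26 Å, is longer than N6-C3, 2.12 Å. In the optimised structures of the other pair, N6-C3 at the transition state of the methyl member, 2.14 Å, is shorter than N1-C2, 2.23 Å, and N6-C3 at the transition state of the allyl member, 2.13 Å, is shorter than N1-C2, 2.24 Å.

Length is one measure, and bond order is another. Measured by the change in bond order, how far has each of the two bonds come? At the transition state of the methyl member, N6-C3 and N1-C2 are about equally far along, and at the transition state of the vinyl member, N6-C3 and N1-C2 are about equally far along. Likewise, at the transition state of the ethyl member, N6-C3 and N1-C2 are about equally far along, and at the transition state of the allyl member, N6-C3 and N1-C2 are about equally far along.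

A single figure can also describe how evenly the two bonds change. How large is it in each member? The vinyl member comes out with a synchronicity of 0.91 at the transition state of the vinyl member, and the ethyl member has a synchronicity of 0.93 at the transition state of the ethyl member. Beside them stand a synchronicity of 0.94 at the transition state of the allyl member and a synchronicity of 0.96 at the transition state of the methyl member.

One quantity remains, and it belongs to the varied position itself. What charge does N1 carry at the saddle point? The optimised structures have a charge of -0.17 e on N1 at the transition state of the vinyl member and a charge of -0.19 e on N1 at the transition state of the methyl member. The remaining pair has a charge of -0.20 e on N1 at the transition state of the ethyl member and a charge of -0.20 e on N1 at the transition state of the allyl member.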